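Start with the drawing, and with the groups on the carbons that react: `C1CC[C:9](C2CC2)([N+:4](=[O:7])[O-:1])[CH2:3]CC1>>[O:7]=[N:4][OH:1].C1CC[C:9](C2CC2)=[CH:3]CC1`. The step drawn here, read from left to right, is a five-centre loss of nitrous acid from a nitroalkane.

What is the starting molecule? You have a cycloheptane, a ring of seven carbons. One ring carbon, C9, is quaternary: it bears the nitro group through C9-N4 and a cyclopropyl group, and its other two bonds lie in the ring. Right next to it stands C3, a ring methylene, and one of its two hydrogens will be called H3. Is anything charged? Yes: as drawn, N4 has a positive formal charge and O1 a negative one, while O7 is joined to N4 by a double bond.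

Which bonds must change? H3-C3 breaks and H3-O1 forms, and C9-N4 breaks in the same step. C3-C9 rises to a double bond. What do you get? Two neutral molecules. The first is `[O:7]=[N:4][OH:1]`, with the former H3 now on O1 and N4 bearing no formal charge. The second is `[CH:3]1=[C:9](C2CC2)CCCCC1`, where the new double bond joins C9, which now bears the cyclopropyl group as its only substituent, to C3, which now bears one hydrogen.

The class here is one where one molecule passes through the saddle point; the barriers stand above the reactant at its lowest located minimum, and B3LYP-D3(BJ)/def2-SVP supplied energies, geometries and harmonic frequencies, for an ideal gas at 298.15 K and 1 atm. A free energy of activation holds more than the electronic barrier: the changes in zero-point energy and thermal enthalpy, and the entropy change times minus the temperature. In electronic energy the barrier is 37.4 kcal/mol, in free energy 31.5 kcal/mol: this step's correction comes to -5.9 kcal/mol. A lone molecule gives up neither its translation nor much of its rotation on the way up, so the entropy term stays small: -1.0 kcal/mol. Counted over 94 of the class's steps, the correction has a median of -5.3 kcal/mol; the middle four fifths reach from -6.4 kcal/mol to -4.5 kcal/mol; the step told here lies inside that range. Expect a further step's barrier in free energy to be its electronic barrier less 5.3 kcal/mol, with a margin of 1.1 kcal/mol, as in at least four of five counted steps of the class. 37.4 kcal/mol less 5.3 kcal/mol leaves 32.1 kcal/mol; computed: 31.5 kcal/mol; the gap, 0.6 kcal/mol, lies inside the margin.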